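`N1(C(c2cc(c(O)c(c2)[C:6]#[CH:7])C#N)=O)CS(=O)(c2ccccc12)=O.C1CCCCC1[N:5]=[N+:1]=[N-:3]`

The bonds to be made are C7-N5 and C6-N3, as the labels in `N1(C(c2cc(c(O)c(c2)[C:6]#[CH:7])C#N)=O)CS(=O)(c2ccccc12)=O.C1CCCCC1[N:5]=[N+:1]=[N-:3]>>c1(-[c:6]2[cH:7][n:5](C3CCCCC3)[n:1][n:3]2)c(c(C#N)cc(C(=O)N2CS(=O)(=O)c3ccccc32)c1)O` mark them. As for bonds to be broken, the drawing shows none: in the product C7 and C6 are joined to each other, and N5, N1 and N3 form an unbroken chain. In kind, the step is a cycloaddition of an azide to a terminal alkyne that gives the 1,4-triazole.

What sits on the reacting atoms? C7 carries only its hydrogen, and it keeps that hydrogen in the product. C6 is joined to the benzene ring. The neighbouring ring carbon bears a hydroxyl group, and the next carbon along bears the cyano group. Elsewhere on the ring stands a carbonyl group tied to a ring nitrogen. On the other partner, N5 carries the cyclohexyl ring, N1 lies between N5 and N3, and N3 is the bare end of the azide. OrbMol v2 (a neural network potential) yielded both geometries and energies. The potential was built to copy ωB97M-V/def2-TZVPD. A small network taught on related steps at the potential's target DFT level corrected both geometries and energies.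

At the transition state, how close have the atoms of each new bond come, and is one pair closer than the other? C6-N3 at the saddle, 2.22 Å, is longer than C7-N5, 2.10 Å. For comparison, the product has C7-N5 of length 1.35 Å at the path's product end and C6-N3 measuring 1.36 Å at the product end.

How much bonding do these two contacts carry at the transition state? For this question and the next, Wiberg bond orders and charges were computed with GFN2-xTB. The computation returns a C7-N5 bond order of 0.27 at the saddle beside a C6-N3 bond order of 0.23.

What of the bonds that are drawn as multiple in the reactants? There C7-C6 is drawn triple, while N5-N1 and N1-N3 are both drawn double. The computed structure shows a C7-C6 bond order of 2.53 in the transition structure, an N5-N1 bond order of 1.51 and an N1-N3 bond order of 2.06.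

How high does the barrier lie, and what is the energy of the whole step? For these energies, the measure is gas-phase electronic energy, from the complex of the two partners. The calculation yields an activation barrier of 23.5 kcal/mol. For the whole step there is an energy change of -77.6 kcal/mol between the minima at either end. Only one starting conformer and arrangement of the partners was followed. The drawing leaves out a hydrogen bond from a hydroxyl hydrogen to N3, present at all three points.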